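In `CS(=O)(=O)[N:9]=[N+:8]=[N-:7].CC(C)(C)OC[C:5]#[CH:3]>>CC(C)(C)OC[c:5]1[n:9](S(C)(=O)=O)[n:8][n:7][cH:3]1`, the groups at the reacting atoms can be read directly from the drawing: a methylsulfonyl group sits on N9 of the azide, and a tert-butoxymethyl group sits on C5 of the alkyne, while C3 carries a hydrogen atom and N7 carries no substituent.

The step drawn here, read from left to right, is a 1,3-dipolar cycloaddition of an azide to an alkyne.

The azide, `CS(=O)(=O)[N:9]=[N+:8]=[N-:7]`, is methanesulfonyl azide. Its three nitrogen atoms form the open chain N9, N8, N7, drawn with a formal positive charge on the central N8 and a formal negative charge on the terminal N7. N9 is attached to the sulfur atom, which also bears two oxygen atoms and a methyl group. The alkyne, `[CH:3]#[C:5]COC(C)(C)C`, has its triple bond between C5 and the terminal carbon C3. A methylene carbon stands between C5 and an ether oxygen, and that oxygen bears a tert-butyl group.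

Two new bonds join the molecules. N9-C5 forms between the sulfonyl-bearing nitrogen and the substituted alkyne carbon, and N7-C3 forms between the terminal nitrogen and the terminal alkyne carbon. The labels fix this pairing, so the two substituted atoms, N9 and C5, become direct neighbours. C5-C3, a triple bond in the alkyne, and N8-N7, a bond of the azide chain, both become bonds of the new ring. Every atom of the two molecules remains in the product, `CC(C)(C)OC[c:5]1[cH:3][n:7][n:8][n:9]1S(C)(=O)=O`. Its new feature is a five-membered ring of C5, N9, N8, N7 and C3, drawn without formal charges, in which N9 now bears the methylsulfonyl group, C5 the tert-butoxymethyl group and C3 its hydrogen atom.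

B3LYP-D3(BJ)/def2-SVP for energies, geometries and harmonic frequencies alike, ideal gases at 298.15 K and 1 atm each; in this class two molecules meet at the saddle point, and barriers count from the separated molecules.

A Gibbs free energy of activation adds to the electronic barrier the changes in zero-point energy, thermal enthalpy and, times minus the temperature, entropy.

6.0 kcal/mol in electronic energy, 21.9 kcal/mol in free energy: a correction of +15.9 kcal/mol.

The entropy term alone comes to +15.2 kcal/mol: at the saddle point two molecules move as one unit, and free motion has turned into vibration.

132 reactions of the class are counted: their median correction is +12.4 kcal/mol, and four of five run from +11.5 kcal/mol to +14.1 kcal/mol; here it lies over that range.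

A margin of 1.7 kcal/mol around the electronic barrier plus 12.4 kcal/mol took in at least four in five of these reactions: keep it for a further reaction.

6.0 kcal/mol plus 12.4 kcal/mol makes 18.4 kcal/mol; computed: 21.9 kcal/mol; the gap, 3.5 kcal/mol, lies outside the margin. On the same geometries the more reliable ωB97M-V/def2-TZVP gives this step an electronic barrier of 16.6 kcal/mol.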